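`N#Cc1ccc(-[n:8]2[n:9][c:7](-c3ccccc3)[o:4][c:3]2=O)cc1`

Which bonds are made and broken between N8, C3, O4 and C7 in `N#Cc1ccc(-[n:8]2[n:9][c:7](-c3ccccc3)[o:4][c:3]2=O)cc1>>N#Cc1ccc([N-:8][N+:9]#[C:7]c2ccccc2)cc1.O=[C:3]=[O:4]`, and what allowance does the barrier of this step call for on a next step of its class?

The step drawn here, read from left to right, is a loss of carbon dioxide from a 1,3,4-oxadiazol-2(3H)-one to a nitrile imine.

C7-O4 and N8-C3 are the two bonds that break. Nothing forms between atoms that were apart: C7-N9 and C3-O4 are bonds of the ring already, and each of the two gains order as drawn. The reactant holds a five-membered ring, and read round it the atoms run N8, N9, C7, O4, C3, so every ring atom is a reacting atom. C7 is bonded to N9 by the one double bond inside the ring, to O4 by a single bond, and outside the ring to an unsubstituted phenyl group. C3 is a carbonyl carbon: it bears an exocyclic oxygen by a double bond and sits between O4 and N8. N8 is joined to N9 and carries, outside the ring, a phenyl ring with a cyano group para to N8. N9 bears nothing beyond its two ring neighbours. The two breaking bonds cut the ring into a three-atom piece, N8, N9 and C7, and a two-atom piece, C3 and O4.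

In the products the ring is gone. C7-N9 is drawn as a triple bond, with a positive formal charge on N9 and a negative one on N8, and C3-O4 rises to a double bond in carbon dioxide.

Geometries from B3LYP-D3(BJ)/def2-SVP; on them electronic energies in the gas phase, barriers from the reactant at its lowest located minimum.

52.4 kcal/mol at B3LYP/def2-SVP, 52.5 kcal/mol at B3LYP-D3(BJ)/def2-SVP: this step's barrier moves by +0.1 kcal/mol between the two.

That move has a median of +0.1 kcal/mol in its class (54 steps computed alike) and runs from -0.1 kcal/mol to +0.2 kcal/mol in eight of ten: this step lies inside that span.

A small median move, +0.1 kcal/mol: what counts on a next step of this class computed alike is the allowance, 0.2 kcal/mol around the barrier at B3LYP/def2-SVP with the median added: it held in eight of ten or more of these steps.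

For this step too the sum came within the allowance: 52.5 kcal/mol, 0.0 kcal/mol from its barrier at B3LYP-D3(BJ)/def2-SVP; taken as it is, the barrier at B3LYP/def2-SVP misses that at B3LYP-D3(BJ)/def2-SVP by 0.1 kcal/mol; this step is itself among the 54 steps counted.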